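The alkyne `[CH:5]#[C:7]Cc1cccc([N+](=O)[O-])c1` is terminal: C5 carries one hydrogen and stands at the end of the triple bond, and C7 carries a methylene group. That methylene joins C7 to a benzene ring, and the ring bears a nitro group meta to the methylene. The second molecule, `C[S:2][OH:6]`, is methanesulfenic acid: S2 carries a methyl group and O6, and O6 carries H6. The reaction as drawn is `O=[N+]([O-])c1cccc(C[C:7]#[CH:5])c1.C[S:2][OH:6]>>C[S@@:2](/[CH:5]=[CH:7]/Cc1cccc([N+](=O)[O-])c1)=[O:6]`.

The step drawn here, read from left to right, is a syn addition of a sulfenic acid to an alkyne over five centres, giving the vinyl sulfoxide.

The O6-H6 bond breaks. H6 forms the new C7-H6 bond at the carbon bearing the methylene, and S2 forms the new C5-S2 bond at the terminal carbon. In the product `C[S@:2](=[O:6])/[CH:5]=[CH:7]/Cc1cccc([N+](=O)[O-])c1`, C7-C5 is a double bond, drawn trans with S2 and the methylene on opposite sides, and the sulfur-oxygen bond, single in the acid, is double. C5 now bears S2 beside its hydrogen, C7 bears the former H6 beside the methylene, and S2, a stereocentre as drawn, bears the methyl group, C5 and O6.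

Both barriers start from the separated molecules; B3LYP-D3(BJ)/def2-SVP, gas phase, is the level of geometries, harmonic frequencies and energies alike; in this class two molecules meet at the saddle point. The energy that vibrations keep at absolute zero, the zero-point energy, differs between starting point and saddle point: that difference is added to the electronic barrier. In electronic energy the barrier is 7.8 kcal/mol, with zero-point energy 6.7 kcal/mol: this step's correction comes to -1.1 kcal/mol. Four in five of 338 counted steps of the class show a correction from -1.6 kcal/mol to -0.7 kcal/mol, median -1.3 kcal/mol; this step's correction lies inside that range. On a further step of the class take 1.3 kcal/mol off the electronic barrier and keep a margin of 0.6 kcal/mol: that held in at least four of five counted steps. Applied here the rule yields 6.5 kcal/mol, the calculation 6.7 kcal/mol; that leaves 0.2 kcal/mol, which is inside the margin.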